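The forecaster reasoned that a four-membered lactone losing two ring bonds would be a ring-opening fragmentation into two small pi systems. The lactone is `O=[C:3]1[CH2:8][C@@H:7](c2ncco2)[O:9]1`, with its ring made of C3, C8, C7 and O9, an exocyclic oxygen on C3 and an oxazole ring on C7. The step under discussion is `O=[C:3]1[CH2:8][C@@H:7](c2ncco2)[O:9]1>>O=[C:3]=[CH2:8].c1coc([CH:7]=[O:9])n1`. C8-C7 and O9-C3 break. C8-C3 rises to a double bond and C7-O9 rises to a double bond. C3 and C8 end up in `C=C=O`, and C7 and O9 in the aldehyde `O=Cc1ncco1`.

The forecaster judged a fully synchronous four-centre cleavage to be electronically disfavoured. It expected a strongly asynchronous path with zwitterion-like character at the transition state. The forecaster reasoned that cleavage of C8-C7 would put negative charge on C8 beside the carbonyl group. It reasoned that the matching positive charge on C7 would be stabilised by O9 and by the oxazole ring. The forecaster judged the alkoxide and acylium pairing from O9-C3 cleavage to be much poorer. It concluded that C8-C7 should be the more advanced bond at the transition state. O9-C3 was expected to be only moderately lengthened there. The forecaster reasoned that the step would give up two sigma bonds for two weaker pi bonds and that ketene would be a high-energy product. It expected the barrier to reflect that uphill balance and the cost of building separated charge. The forecaster concluded that an uphill step should have a late transition state resembling the products.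

The calculation locates a saddle point with a single imaginary frequency of 491i cm-1, and along the path the bonds change in one stage. Its geometry comes first. The reactant has a C8-C7 distance of 1.54 Å at the reactant end of the path. The same bond then comes to a C8-C7 distance of 2.35 Å at the transition state. The forecast of 2.25 Å for C8-C7 came out 0.10 Å too short, which counts as a hit. The ring also holds an O9-C3 distance of 1.37 Å at the reactant end of the path, and the saddle point has an O9-C3 distance of 1.70 Å at the transition state. On this second distance, the forecast of 1.85 Å for O9-C3 came out 0.15 Å too long, which counts as a hit.

Geometry is one measure of the saddle point, and electronic structure is another. By bond order is meant the Wiberg bond order in the IAO basis, by charge the IAO charge, at B3LYP-D3(BJ)/def2-SVP. The two breaking bonds appear as C8-C7 with a bond order of 0.30 at the transition state and O9-C3 with a bond order of 0.51. The two bonds of the departing fragments appear as C8-C3 with a bond order of 1.36 and C7-O9 with a bond order of 1.35. In the motion across the saddle point, C8-C7 makes up 34% of the stretching of the two breaking bonds in the imaginary mode, and O9-C3 makes up 66% of the stretching of the two breaking bonds in the imaginary mode. C8-C7 has made 69% of its change in bond order at the transition state, and O9-C3 has made 51% of its change in bond order. On average the two breaking bonds stand at 60% of their change in bond order. As for the place of the saddle point on the path, the blind forecast that the transition state would be late holds: this is a late transition state.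

Energies are the remaining question. For these, the level is ωB97M-V/def2-TZVP//B3LYP-D3(BJ)/def2-SVP in the gas phase and the energies are given in electronic energy, unless something else is named; a barrier is counted from the reactant at its lowest located minimum. The overall step carries a reaction energy of 31.6 kcal/mol in electronic energy between the separate, relaxed molecules of the two sides at ωB97M-V/def2-TZVP//B3LYP-D3(BJ)/def2-SVP in the gas phase. The height of the saddle point can then be followed across several methods. Keeping the structures of the saddle point and of the minima on both sides as B3LYP-D3(BJ)/def2-SVP gave them, the barrier in electronic energy above the reactant at its lowest located minimum in the gas phase is 52.3 kcal/mol at B3LYP-D3(BJ)/def2-SVP, 50.0 kcal/mol at B3LYP-D3(BJ)/def2-TZVP, 61.3 kcal/mol at M06-2X/6-31G(d), 62.9 kcal/mol at ωB97X-D/def2-SVP and 59.9 kcal/mol at ωB97M-V/def2-TZVP. The blind forecast of 48.0 kcal/mol for the barrier in electronic energy above the reactant at its lowest located minimum at ωB97M-V/def2-TZVP//B3LYP-D3(BJ)/def2-SVP in the gas phase came out 11.9 kcal/mol too low.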